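What has to be known before anyone quotes a height? The structures, to begin with: `C[C:8](C)=[S+:7][O-:4].FC(F)[C:3]#[CH:9]>>C[C:8]1(C)[S:7][O:4][C:3](C(F)F)=[CH:9]1`. In the left-hand molecule C8 carries two methyl groups and is double-bonded to S7, which bears a formal positive charge and carries O4, with a formal negative charge. In the alkyne, C3 carries the difluoromethyl group and C9 carries a hydrogen atom. As drawn, from left to right, this step is a 1,3-dipolar cycloaddition of a sulfine (a thiocarbonyl oxide) to an alkyne. Two bonds form, C8-C9 and O4-C3. As drawn, C8-S7 drops to a single bond and C9-C3 drops to a double bond. C8, S7, O4, C3 and C9 end up in a ring of five atoms, with the two methyl groups still on C8 and the difluoromethyl group still on C3.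

Now the questions. One saddle point lies between these structures, yet what exactly is its barrier? What kind of energy is meant, counted from which starting point, and at which level? And if the level changes while the geometries stay as they are, what becomes of the number?

An answer needs fixed terms: energies are given in electronic energy at ωB97M-V/def2-TZVP//B3LYP-D3(BJ)/def2-SVP in the gas phase, unless something else is named, and a barrier is counted from the separated molecules. For this saddle point the calculation gives a barrier in electronic energy above the separated molecules at ωB97M-V/def2-TZVP//B3LYP-D3(BJ)/def2-SVP in the gas phase that comes to 21.0 kcal/mol.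

Does that figure belong to the saddle point alone? The test is to hold the geometries and change only the method applied to them. The barrier in electronic energy above the separated molecules in the gas phase, always with the saddle point and the minima on both sides as optimised at B3LYP-D3(BJ)/def2-SVP, comes to 11.6 kcal/mol at B3LYP-D3(BJ)/def2-SVP, 18.6 kcal/mol at B3LYP/6-31G(d), 15.8 kcal/mol at M06-2X/6-311+G(d,p), 11.1 kcal/mol at PBE0-D3(BJ)/def2-SVP and 21.0 kcal/mol at ωB97M-V/def2-TZVP.

Each of these figures can also be set against the level that supplied the geometries. What is the difference in each case? For the first comparison, in electronic energy in the gas phase, the change from B3LYP-D3(BJ)/def2-SVP to B3LYP/6-31G(d)//B3LYP-D3(BJ)/def2-SVP raises the barrier, counted from the separated molecules, by 7.0 kcal/mol. For the second, in electronic energy in the gas phase, the change from B3LYP-D3(BJ)/def2-SVP to M06-2X/6-311+G(d,p)//B3LYP-D3(BJ)/def2-SVP raises the barrier, counted from the separated molecules, by 4.2 kcal/mol. For the third, in electronic energy in the gas phase, the change from B3LYP-D3(BJ)/def2-SVP to PBE0-D3(BJ)/def2-SVP//B3LYP-D3(BJ)/def2-SVP moves the barrier, counted from the separated molecules, by 0.5 kcal/mol, which counts as about the same.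

One question remains, about the far end of the path: once C8-C9 and O4-C3 stand in the ring, how does the energy of the end compare with that of the start? The step shows a -45.7 kcal/mol reaction energy in electronic energy between the minima at the two ends of the path at ωB97M-V/def2-TZVP//B3LYP-D3(BJ)/def2-SVP in the gas phase. It also shows a -53.8 kcal/mol reaction energy in electronic energy between the minima at the two ends of the path at B3LYP-D3(BJ)/def2-SVP in the gas phase.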